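Bonds to make in `C[C:5](C)=[N+:1]=[N-:6].CCC(=O)[C:2](C)=[CH2:4]>>CCC(=O)[C@:2]1(C)[N:6]=[N:1][C:5](C)(C)[CH2:4]1`: C5-C4 and N6-C2. Neither partner loses a sigma link outright in the drawing, but C4-C2 drops to a single bond, and C5-N1 drops to a single bond.

Reading the partners. In `C[C:5](C)=[N+:1]=[N-:6]`, C5 carries two methyl groups and a double bond to N1. N1 is the central nitrogen with the formal plus charge, and N6 is the terminal nitrogen with the formal minus charge. In `[CH2:4]=[C:2](C)C(=O)CC`, C2 carries a methyl group and a carbonyl group whose other side is an ethyl group, and C4 is the methylene end of the alkene, with two hydrogens and nothing else besides C2.

Matching the ends: C5 pairs with C4, and N6 pairs with C2. The drawn product `CCC(=O)[C@@:2]1(C)[CH2:4][C:5](C)(C)[N:1]=[N:6]1` is a five-membered ring that runs C2, N6, N1, C5, C4 and back to C2. N1 and N6 are joined by a double bond in both drawings, and the two formal charges are gone in the ring. C2 ends up with four neighbours: the methyl group, the carbonyl carbon, N6 and C4. C5 also ends up with four: two methyl groups, N1 and C4. C4 stays a methylene between them.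

The step drawn here, read from left to right, is a 1,3-dipolar cycloaddition of a diazo compound to an alkene.

Conventions for these notes: energies are given in electronic energy at B3LYP-D3(BJ)/def2-SVP in the gas phase and a barrier is counted from the complex of the two partners, unless something else is named. Also, the bond orders are of Wiberg's kind, in the IAO basis.

Now the path, watching the pairs C5, C4 and N6, C2: the point at 25% of the stretch of the path in which the bonds change has an electronic energy at B3LYP-D3(BJ)/def2-SVP in the gas phase of 8.4 kcal/mol above the complex of the two partners, with 2.29 Å for C5-C4 (bond order 0.26), 2.53 Å for N6-C2 (0.13).

Where does the transition state lie? The transition state is reached at 33% of the stretch of the path in which the bonds change.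

And how high is it? In the calculation the step has a barrier of 9.1 kcal/mol in electronic energy above the complex of the two partners at B3LYP-D3(BJ)/def2-SVP in the gas phase. Beside it, the step has a barrier of 10.8 kcal/mol in electronic energy above the complex of the two partners at ωB97M-V/def2-TZVP//B3LYP-D3(BJ)/def2-SVP in the gas phase.

Shape at that saddle point: the reacting atoms form a ring of five atoms, and it is s-cis, with the oxygen of the carbonyl group on the same side of its bond to C2 as the double bond C4-C2.

Is this transition state early or late? Early or late is judged here by the bond orders: on average the two forming bonds have come 28% of their way at the transition state (early under 40%, late over 60%), which makes it early; the place on the way, in per cent of the stretch, is a second measure. At the transition state, N6-C2 is less advanced than C5-C4. Along the path the bonds change in one stage.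

Look again at C5-C4 and N6-C2: the point at 75% of the stretch of the path in which the bonds change has an electronic energy at B3LYP-D3(BJ)/def2-SVP in the gas phase of 12.4 kcal/mol below the complex of the two partners, with 1.62 Å for C5-C4 (bond order 0.91), 2.03 Å for N6-C2 (0.58).

The path goes on beyond the point at 75% of that stretch: the energy there is still 15.5 kcal/mol above the minimum at the product end of the path. The calculation gives a -27.9 kcal/mol reaction energy in electronic energy between the minima at the two ends of the path at B3LYP-D3(BJ)/def2-SVP in the gas phase. This step's reaction energy is better taken from ωB97M-V/def2-TZVP, which on the same geometries gives -37.0 kcal/mol.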